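The one bond that has to be made in `Fc1ccc([C:2]#[N+:6][N-:7][C:8](c2ccccc2)=[O:4])cc1>>Fc1ccc(-[c:2]2[o:4][c:8](-c3ccccc3)[n:7][n:6]2)cc1` is C2-O4, and the drawing marks no bond that has to break.

The step drawn here, read from left to right, is a ring closure of an N-acyl nitrile imine to a 1,3,4-oxadiazole.

What else differs between the two sides? On the left C2 carries the fluorophenyl ring and a triple bond to N6, which bears a plus sign in the drawing. N7 bears a minus sign, and C8 carries a phenyl ring and a double bond to O4. On the right stands a five-membered ring. Going round it one meets C2, O4, C8, N7 and N6. The drawn orders of C2-N6, N7-C8 and C8-O4 differ between the two sides. The fluorophenyl ring stays on C2 and the phenyl ring stays on C8 throughout.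

How close do C2 and O4 come at the saddle point? The optimised structure has a C2-O4 distance of 2.31 Å at the transition state, against a C2-O4 distance of 1.36 Å at the product end of the path.

Next comes the bonding at that saddle point. By bond order is meant the Wiberg bond order in the IAO basis, by charge the IAO charge. How much of the new bond exists there? The transition state has a bond order of 0.21 for C2-O4 at the transition state, and C2-O4 has made 16% of its change in bond order.

What has become of the three redrawn bonds at the same point? The calculation finds a bond order of 1.21 for N7-C8, a bond order of 2.21 for C2-N6 and a bond order of 1.59 for C8-O4.

Do the two ends of the new bond change their charges as they meet? Carbon starts with a charge of 0.10 e on C2 at the reactant end of the path and then has a charge of 0.19 e on C2 at the transition state. Oxygen starts with a charge of -0.49 e on O4 at the reactant end of the path and then has a charge of -0.47 e on O4 at the transition state.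

Where between reactant and product does this point lie? The transition state is early. And does the path pass through any pause on the way? Along the path the bonds change in one stage.

How high is the climb to the saddle point? Barriers are counted from the minimum at the reactant end of the path; unless something else is named they are given in electronic energy with zero-point energy, in the gas phase, at B3LYP-D3(BJ)/def2-SVP. The computed path has a barrier in electronic energy with zero-point energy above the minimum at the reactant end of the path at B3LYP-D3(BJ)/def2-SVP in the gas phase that comes to 5.9 kcal/mol.

Where does the step end, once the ring is closed? The computed step finishes with a reaction energy of -31.1 kcal/mol in electronic energy with zero-point energy between the minima at the two ends of the path at B3LYP-D3(BJ)/def2-SVP in the gas phase. With the geometries unchanged, a better level, ωB97M-V/def2-TZVP, gives this step a reaction energy of -39.7 kcal/mol with zero-point energy.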